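Which bonds have to be made and broken in `C[S@:3](=O)[O:8][CH2:6][CH:5]=[CH2:1]>>C[S@@:3](=O)([CH2:1][CH:5]=[CH2:6])=[O:8]`?

The step drawn here, read from left to right, is a [2,3] rearrangement of an allyl sulfinate to an allyl sulfone.

C1-S3 has to form and C6-O8 has to break. Take the reactant: sulfur S3 carries a methyl group and a doubly bonded oxygen, and a single bond joins it to O8, which links it to the allyl chain through C6. That chain runs from the methylene carbon C6 to C5, which bears one hydrogen, and on to the methylene end C1, with a double bond between C5 and C1. In the product, the new bond C1-S3 ties the sulfur to carbon. C1-C5 drops to a single bond. C5-C6 rises to a double bond, with C6 now the methylene end of the chain. O8-S3 rises to a double bond, and the sulfur carries two doubly bonded oxygens. At the saddle point the reacting atoms form a ring of five atoms: S3, O8, C6, C5 and C1.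

Nothing was optimised in a solvent model: the gas-phase geometries are kept, and the energy in such a model is computed on them as they are; barriers are heights above the reactant at its lowest located minimum; every barrier here is an electronic energy at B3LYP-D3(BJ)/def2-SVP. From the gas phase to a conductor-like polarizable continuum model of toluene this step's barrier goes from 35.6 kcal/mol to 33.9 kcal/mol; the shift with the change of medium is -1.7 kcal/mol. Looking at all 96 counted steps of this class, the shifts centre on a median of -1.7 kcal/mol, with eight of ten inside -2.4 kcal/mol to -1.4 kcal/mol; this step, itself counted, lies within that span. When a further step of the class is taken up, to get the barrier in the conductor-like model of toluene, take 1.7 kcal/mol off the one in the gas phase; the margin that goes with the estimate is 0.7 kcal/mol, the farthest that the span runs from its median; what the margin covers is the shift's spread among the counted steps, not a model's error. Put to this step, the rule gives 35.6 kcal/mol less 1.7 kcal/mol, or 33.9 kcal/mol: to the tenth the barrier computed in the conductor-like model of toluene; without the 1.7 kcal/mol of the rule the gap is 1.7 kcal/mol.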